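`C/[CH:4]=[N+:7](/C)[O-:8].[CH:5]#[CH:9]`

What happens to the barrier of this ring closure when the methyl group on C4 gives way to a 4-chlorophenyl group?

Let us put the methyl member on the board: `C/[CH:4]=[N+:7](/C)[O-:8].[CH:5]#[CH:9]>>C[C@@H:4]1[N:7](C)[O:8][CH:9]=[CH:5]1`. The 4-chlorophenyl member carries the same labels on its reacting atoms: `C/[N+:7]([O-:8])=[CH:4]/c1ccc(Cl)cc1.[CH:5]#[CH:9]>>C[N:7]1[O:8][CH:9]=[CH:5][C@@H:4]1c1ccc(Cl)cc1`. We read the drawings from left to right. The two carbons of the triple bond, C5 and C9, meet the two ends of the partner, C4 and O8. C4-C5 forms, O8-C9 forms, C5-C9 drops to a double bond, and C4-N7 drops to a single bond. A ring of five atoms closes: C4, N7, O8, C9 and C5. The group we change sits directly on C4, an atom that gains a bond, and nothing else differs between the two drawings.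

That leaves three open questions on the board. What does the new group do to the barrier? What does it do to the bonds at the saddle point? And what does it do to the energy at the end of the path?

We begin with the barrier. Unless something else is named, barriers are counted from the separated molecules and given in electronic energy, in the gas phase, at ωB97M-V/def2-TZVP//B3LYP-D3(BJ)/def2-SVP. With that agreed, going from the methyl member to the 4-chlorophenyl member raises the barrier in electronic energy above the separated molecules at ωB97M-V/def2-TZVP//B3LYP-D3(BJ)/def2-SVP in the gas phase by 1.2 kcal/mol, from 14.5 kcal/mol to 15.7 kcal/mol.

Now we turn to the saddle points, and we ask how far each new bond has come. By bond order is meant the Wiberg bond order in the IAO basis, by charge the IAO charge, at B3LYP-D3(BJ)/def2-SVP. We begin at C4-C5, the new bond on the atom that carries the group, and we set it beside O8-C9, the new bond at the other end of the ring. In the 4-chlorophenyl member, at the transition state of the 4-chlorophenyl member, C4-C5 and O8-C9 are about equally far along. And where do the saddle points sit along the path? We find that the transition state is early in both members.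

What charges sit on C4, O8, C5 and C9, and how evenly do the two new bonds grow? Setting the members side by side, the two members are about the same in the mean share of their change in bond order that the two forming bonds have made, the charge on C4, the charge on O8, the charge on C5, the charge on C9 and the synchronicity, all at the transition state.

Now we go to the end of the path, where the two ring products stand. The reaction energy in electronic energy between the separate, relaxed molecules of the two sides at ωB97M-V/def2-TZVP//B3LYP-D3(BJ)/def2-SVP in the gas phase for the 4-chlorophenyl member, -46.7 kcal/mol, is higher than that for the methyl member, -49.1 kcal/mol.

How far does the effect on the barrier hang on the method? The barrier in electronic energy above the separated molecules at B3LYP-D3(BJ)/def2-SVP in the gas phase for the methyl member, 9.6 kcal/mol, is lower than that for the 4-chlorophenyl member, 11.7 kcal/mol.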